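The bonds to be made and broken can be read from the atom labels of the reaction `O[CH:7]=[CH2:9].C[CH:1](C)[CH2:8]N>>C[C:1](C)=[CH:8]N.O[CH2:7][CH3:9]`. A class means here the same pattern of bonds that form, break or change their order, between the same elements; its members are steps of two public data sets, computed anew. The bonds to be made are C7-H1 and C9-H8, and the bonds to be broken are H1-C1 and H8-C8. One reactant is vinyl alcohol, `O[CH:7]=[CH2:9]`. In this molecule C7 carries the hydroxyl group and one hydrogen, and C9 is the methylene end of the double bond C7-C9. The other reactant is isobutylamine, `C[CH:1](C)[CH2:8]N`. Here C1 carries two methyl groups and the hydrogen H1, and it is bonded to C8, which carries the amino group, the hydrogen H8 and one further hydrogen. Neither molecule contains a ring as drawn, and no bond to nitrogen or oxygen changes. The two hydrogens that move stand on adjacent carbons of the amine, and they are received by the two adjacent carbons of the alcohol: H1 passes from C1 to C7, and H8 passes from C8 to C9, in the same step. At the saddle point the reacting atoms form a ring of six atoms, running through C1, H1, C7, C9, H8 and C8. The products are the enamine `C[C:1](C)=[CH:8]N` and ethanol, `O[CH2:7][CH3:9]`. C1-C8 rises to a double bond in the enamine, with the methyl groups on C1 and the amino group on C8. C7-C9 drops to a single bond in ethanol, where C7 now bears the former H1 and C9 bears the former H8. Barriers from the separated molecules, in electronic energy, in the gas phase, on geometries optimised at B3LYP-D3(BJ)/def2-SVP. +0.6 kcal/mol: by so much this step's barrier moves from M06-2X/def2-TZVP, 56.3 kcal/mol, to ωB97M-V/def2-TZVP, 56.9 kcal/mol. Eight of ten of the 71 steps of its class computed alike show a move between -0.2 kcal/mol and +1.1 kcal/mol, with a median of +0.4 kcal/mol: this step lies inside that span. The class's median move, +0.4 kcal/mol, is small: what counts on a next step of this class computed alike is the allowance: the barrier at M06-2X/def2-TZVP with the median added came within 0.7 kcal/mol of the barrier at ωB97M-V/def2-TZVP in eight of ten or more of these steps. For this step too the sum came within the allowance: 56.7 kcal/mol, 0.2 kcal/mol from its barrier at ωB97M-V/def2-TZVP; with nothing added the two barriers lie 0.6 kcal/mol apart; this step is itself among the 71 steps counted.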